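`[O:3]=[CH2:8].C=C(C)[CH:6]([OH:7])[CH3:9]`

Two bonds have to be made, C8-O7 and O3-H9, and two have to be given up, H9-C9 and O7-C6. The reactants are formaldehyde, `[O:3]=[CH2:8]`, and an allylic alcohol, `C=C(C)[CH:6]([OH:7])[CH3:9]`. In the alcohol, C6 carries the hydroxyl oxygen O7, the methyl carbon C9 and an isopropenyl group; H9 is one of the hydrogens on C9. In the products, `[OH:3][CH2:8][OH:7]` and `C=C(C)[CH:6]=[CH2:9]`, O7 sits on the former carbonyl carbon C8 and the former H9 on the former carbonyl oxygen O3. The carbonyl bond C8-O3 drops to a single bond, and C6-C9 rises to a double bond next to the isopropenyl group, so a diene results. The reacting atoms O3, C8, O7, C6, C9 and H9 form a ring of six atoms at the transition state. The drawn structures leave several things open. How long are the four forming and breaking bonds at the saddle point? Has the exchange at oxygen O7 come as far as the hydrogen transfer? Does the saddle point look like the reactants or like the products?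

The RGD1 data set reports no path followed from this saddle point at a DFT level; it assigned the saddle point to this reaction with a trained classifier. The saddle point and the energies are the set's: electronic energies at B3LYP-D3/TZVP in the gas phase, each side as the set optimised it, each molecule on its own. Ours, at B3LYP-D3(BJ)/def2-SVP on the set's geometries, are the bond orders (Wiberg, IAO basis) and the IAO charges.

The optimised saddle point has 1.62 Å for C8-O7 and 1.48 Å for O3-H9 and 1.22 Å for H9-C9 and 2.04 Å for O7-C6 at the transition state. How do these lengths translate into bonding at O7? On the new bond to the carbonyl carbon, C8-O7 stands at 68% of its change in bond order, and on the bond to C6, O7-C6 stands at 61% of its change in bond order. The same question arises for the hydrogen H9, held between C9 and O3. Here H9-C9 stands at 36% of its change in bond order, and O3-H9 stands at 30% of its change in bond order. Setting the exchange at oxygen beside the hydrogen transfer, C8-O7 is further along than O3-H9 at the transition state, and at the transition state, O7-C6 is further along than H9-C9. The two bonds that only change their order are found as C8-O3 with a bond order of 1.33 at the transition state and C6-C9 with a bond order of 1.25. As to the position of the saddle point between the two sides, on average the four forming and breaking bonds stand at 49% of their change in bond order, and the saddle point is central. How high does this ring of six atoms stand in energy? The calculation gives a barrier of 45.3 kcal/mol above the separate reactants. The comparison of the two sides comes out as a reaction energy of -3.3 kcal/mol. The back reaction, from methanediol and the diene, has a 48.6 kcal/mol reverse barrier above the separate products.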